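Here is the problem we put on the board: `[H]/N=[CH:9]/[CH3:7].NN(N)[N:1]=[CH2:6]>>N=[C:9]=[CH2:7].NN(N)[NH:1][CH3:6]`. How high is the barrier, and what is the reaction energy? We want both in the following convention. The RGD1 data set gives the saddle point and the energies: electronic energies at B3LYP-D3/TZVP in the gas phase, each side as the set optimised it, each molecule on its own. Ours, on the set's geometries, are the bond orders (Wiberg, IAO basis) and the IAO charges, at B3LYP-D3(BJ)/def2-SVP. The set assigned the saddle point to this reaction with a trained classifier, and it reports no path followed from it at a DFT level.

We read the structures as drawn. In `[H]/N=[CH:9]/[CH3:7]`, C9 carries H9 and is bonded to the methyl carbon C7, which carries H7. In `[CH2:6]=[N:1]N(N)N`, N1 is doubly bonded to the methylene carbon C6. In the products both hydrogens sit on the other molecule. So C9-H9 breaks and C7-H7 breaks, while H9-N1 forms and H7-C6 forms. C7-C9 rises to a double bond, and C6-N1 drops to a single bond. Two hydrogens change partners, each between a pair of neighbouring atoms.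

What kind of transition state carries this? The reacting atoms N1, H9, C9, C7, H7 and C6 form a ring of six.

How far has each hydrogen come at the saddle point? In the optimised structure we find 1.35 Å for H7-C6 and 1.24 Å for H9-N1 and 1.41 Å for C7-H7 and 1.42 Å for C9-H9 at the transition state. On the shares of change: H9-N1 has made 59% of its change in bond order, and H7-C6 has made 52% of its change in bond order. For the two bonds that break, C9-H9 has made 59% of its change in bond order, and C7-H7 has made 52% of its change in bond order. Where does that place the saddle point as a whole? Here on average the four forming and breaking bonds stand at 55% of their change in bond order, and the saddle point is central.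

What of the two bonds in the ring that hold no hydrogen? The computed structure has C7-C9 with a bond order of 1.31 at the transition state and C6-N1 with a bond order of 1.29.

How high is the climb? The calculation gives a 61.7 kcal/mol barrier above the separate reactants. What is the reaction energy? It comes out as a 13.3 kcal/mol reaction energy. And the way back? The data set has a reverse barrier of 48.4 kcal/mol above the separate products.

In short: a barrier of 61.7 kcal/mol above the separate reactants at B3LYP-D3/TZVP; a reaction energy of 13.3 kcal/mol at B3LYP-D3/TZVP.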